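`C/[N+:8]([CH2-:2])=[CH:6]\[C:7](C)=O.CC[C:1]#[C:5]C>>CC[C:1]1=[C:5](C)[CH2:2][N:8](C)[C@@H:6]1[C:7](C)=O`

`C/[N+:8]([CH2-:2])=[CH:6]\[C:7](C)=O.COC[C:1]#[C:5]C>>COC[C:1]1=[C:5](C)[CH2:2][N:8](C)[C@@H:6]1[C:7](C)=O`

Each of the two reactions drawn here, read from left to right, is a 1,3-dipolar cycloaddition of an azomethine ylide to an alkyne.

Both the ethyl member and the methoxymethyl member use the same azomethine ylide, `[CH2-:2]/[N+:8](C)=[CH:6]/[C:7](C)=O`. Its nitrogen N8 bears a positive formal charge and a methyl group; C2 is a methylene end with a negative formal charge, and C6 carries one hydrogen and an acetyl group attached through C7. The second molecule in each member is an internal alkyne, with C1 and C5 as the triple-bonded carbons and a methyl group on C5. Two bonds form in each reaction, C6-C1 and C2-C5, and no bond is drawn as breaking. C1-C5, a triple bond in the alkyne, is a double bond in the product, and C6-N8, drawn as a double bond in the ylide, becomes a single bond. The one group that is changed sits on C1, an atom that gains a bond: an ethyl group in the ethyl member, `C[C:5]#[C:1]CC`, and a methoxymethyl group in the methoxymethyl member, `C[C:5]#[C:1]COC`, whose methylene is bonded to C1 and whose oxygen links that methylene to a methyl group. Each product, `CC[C:1]1=[C:5](C)[CH2:2][N:8](C)[C@@H:6]1[C:7](C)=O` and `COC[C:1]1=[C:5](C)[CH2:2][N:8](C)[C@@H:6]1[C:7](C)=O`, is a neutral five-membered ring of four carbons and one nitrogen. In it, N8 keeps its methyl group, and C6 is a stereocentre that keeps the acetyl group.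

Two barriers that lie 1.0 kcal/mol or less apart count as too close to call; a barrier means, for both members, the height above the separated molecules; the barriers are given at B3LYP-D3(BJ)/def2-SVP, in the gas phase, all of them; both kinds of energy are computed on one set of geometries, optimised at B3LYP-D3(BJ)/def2-SVP, with the harmonic frequencies from there; the free energies are for 298.15 K, each molecule taken as an ideal gas at 1 atm; two freely moving molecules have become one body at the saddle point, which trades translation and rotation for vibration, and the free energy counts this trade where the electronic energy does not.

The barriers in electronic energy are 4.3 kcal/mol for the ethyl member and 2.1 kcal/mol for the methoxymethyl member: the two lie 2.2 kcal/mol apart, and the methoxymethyl member has the lower barrier.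

In free energy the calculation gives 19.9 kcal/mol for the ethyl member and 16.5 kcal/mol for the methoxymethyl member; the methoxymethyl member's is the lower by 3.4 kcal/mol.

Between electronic energy and free energy the two barriers move by +15.6 kcal/mol (the ethyl member) and +14.4 kcal/mol (the methoxymethyl member); the gap between the two, counted as the methoxymethyl member's barrier less the ethyl member's, changes from -2.2 kcal/mol to -3.4 kcal/mol, by 1.2 kcal/mol.

Across 32 counted pairs of 41 reactions in this class, barriers move by 13.5 kcal/mol in the median, gaps by 0.5 kcal/mol, each taken without its sign; in eight of ten pairs the gap moves by 1.2 kcal/mol at most; where the gap is called in electronic energy, in 16 pairs, the order holds in free energy in 14, turns in none and is too close to call in 2; this pair is among those counted.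

For a further pair of this class, carry the gap over from electronic energy to free energy unchanged and allow 1.2 kcal/mol, which covers eight cases of ten; the barriers themselves move at least twice as far: 13.5 kcal/mol in the median against 0.5 kcal/mol; none of these numbers says how accurate the harmonic treatment is.

This pair's own move of the gap, 1.2 kcal/mol, lies within the 1.2 kcal/mol that covers eight cases of ten; the order of the two holds, with the methoxymethyl member the lower in electronic energy as in free energy.

How often such an estimate holds was counted on some computed cases of the class; for further cases it may hold less often.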